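Start with what sits on the reacting atoms. The ketene side is `CC(C)[C:4]([C:5](C)=[O:3])=[C:2]=[O:8]`: the central carbon C4 carries an isopropyl group, the ketene carbon C2 with its oxygen O8, and an acetyl group, whose carbonyl carbon C5 bears a methyl group and is double-bonded to O3. The alkyne side is `C[C:7]#[CH:1]`: C7 carries a methyl group, and C1, at the other end of the triple bond, carries a hydrogen. C1 is the one reacting carbon with a hydrogen on it; C2, C4, C5 and C7 have none. The product is `CC(C)[c:4]1[c:5](C)[o:3][cH:1][c:7](C)[c:2]1=[O:8]`. As drawn, from left to right, this step is a [4+2] cycloaddition of an alpha-oxoketene with an alkyne to a 4H-pyran-4-one.

Walk round the drawing and the new ring can be traced atom by atom. Two bonds form. O3, the ketone oxygen, is joined to C1, the alkyne carbon with the hydrogen. C2, the ketene carbon, is joined to C7, the alkyne carbon with the methyl group. The four atoms O3, C5, C4 and C2 come from the ketene side and the pair C1 and C7 from the alkyne, and the product ring counts six atoms: five carbons and one oxygen. Nothing leaves, and every atom of the two starting molecules ends up in the product.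

The remaining bonds change their order within the same step. O3-C5 drops to a single bond. C5-C4 rises to a double bond. C4-C2 drops to a single bond. The triple bond C1-C7 becomes a double bond. C2-O8 is drawn double on both sides of the arrow, first as the ketene's carbonyl and then as the ring ketone's.

In the product, the isopropyl group stands on C4, between the methyl-bearing C5 and the carbonyl carbon C2. The methyl group from the alkyne stands on C7, next to C2, and the hydrogen on C1 stands next to the ring oxygen O3.

How far have O3-C1 and C2-C7 come at the saddle point of this step?

At B3LYP-D3(BJ)/def2-SVP in the gas phase: electronic energies, counted from the complex of the two partners; a bond's progress is the share made of its change in Wiberg bond order between the path's two ends. This step's barrier is 23.0 kcal/mol and its reaction energy -59.6 kcal/mol. The saddle point has O3-C1 at 2.17 Å (bond order 0.21) and C2-C7 at 2.08 Å (bond order 0.34). The 244 steps of its class, computed alike, have a median of 24% for how far the two forming bonds have come at the saddle point, and eight of ten lie between 15% and 27%; here it is 25% on the mean: this step lies inside that span. Cut in two at their median reaction energy, -58.4 kcal/mol, these steps part so: the more downhill half has its saddle points at a median of 23%, the other half at 25%: in this class the bonds have come less far at the saddle points of the more downhill steps; this step is of the more downhill half. Three classes computed alike, in the order of their median reaction energies, each with that median and with the median of how far the bonds have come at its saddle points: this step's class, 244 steps: -58.4 kcal/mol, 24%; a Claisen-type [3,3]-sigmatropic rearrangement of an allyl vinyl or allyl aryl ether, sulfide or amine, 2,132 steps: -16.3 kcal/mol, 44%; a loss of carbon dioxide from a 1,3,4-oxathiazol-2-one to a nitrile sulfide, 201 steps: +8.4 kcal/mol, 62%. In 0 of every 100 steps of this step's class the bond that stands in O3-C1's place is further along at the saddle point than the one in C2-C7's, in 67 the other way round; in 33 the two are level or no call can be made; for this step no call can be made. Eight of ten or more of the steps of this step's class keep within 9 points of its median; allow for as much on a next step of the class; less far the more downhill that next step is.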